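The forecaster reasoned from a single drawing, and it thought at once of the acetyl group, which it expected to pull electron density away from the carbon that carries it. The drawing is this: `CC(=O)[C:6]#[N+:3][N-:5]C.CC(C)(C)[C:4]#[CH:9]>>CC(=O)[c:6]1[n:3][n:5](C)[c:4](C(C)(C)C)[cH:9]1`. The step drawn here, read from left to right, is a 1,3-dipolar cycloaddition of a nitrile imine to an alkyne. Partner A is `C[N-:5][N+:3]#[C:6]C(C)=O`, which bears N3, N5 and C6, and partner B is `[CH:9]#[C:4]C(C)(C)C`, which bears C4 and C9. In partner A, C6 carries the acetyl group and N5 carries the methyl group, with N3 between them. In partner B, C9 carries a hydrogen atom and C4 carries the tert-butyl group, and C9-C4 is drawn as a triple bond. Two bonds form, C6-C9 and N5-C4, and they close a ring of five atoms.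

The forecaster reasoned that C6 would be the electrophilic end of the dipole, and it expected C9 to meet that end, since C9 should be the electron-rich and open end of the alkyne. N5 would be left as the nucleophilic end and would have to reach C4. The forecaster thought this contact would be hard to make because the methyl group on N5 and the tert-butyl group on C4 would come to sit side by side in the ring. The forecaster expected C6-C9 to have moved ahead at the transition state, while it expected N5-C4 to stay long, even longer than in an unencumbered case.

The height of the barrier was approached from two sides. The forecaster assumed that the dipole would bend at modest cost and that the step should be intrinsically fast. The forecaster reasoned that the acetyl substituent and the awkward placing of the tert-butyl group should raise the cost somewhat, and it judged the barrier from these two considerations. The forecaster also reasoned that a strongly energy-releasing step should pass through an early transition state, and it pictured both forming bonds still long and both partners only slightly bent.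

Each of these items can now be set beside the calculation, beginning with geometry. The path passes through a saddle point with a single imaginary frequency of 276i cm-1. Of the stretching of the two forming bonds in the imaginary mode, C6-C9 makes up 93%. The optimised saddle point has C6-C9 measuring 2.17 Å at the transition state. The forecast of 2.20 Å for C6-C9 was 0.03 Å too long, which counts as a hit. Across the other gap the structure has N5-C4 measuring 3.14 Å. The forecast of 2.60 Å for N5-C4 was 0.54 Å too short. For scale, the closed ring has C6-C9 measuring 1.42 Å at the product end of the path and N5-C4 measuring 1.38 Å.

Lengths alone leave open how far the electrons have moved. The charges are IAO charges and the bond orders are of Wiberg's kind, in the IAO basis, at B3LYP-D3(BJ)/def2-SVP. The saddle point carries C6-C9 with a bond order of 0.23 at the transition state and N5-C4 with a bond order of 0.06. Within the two partners the same structure has N3-N5 with a bond order of 1.52, C6-N3 with a bond order of 1.94 and C9-C4 with a bond order of 2.67. Measured against the ring, C6-C9 has covered 18% of the way to its product bond order, and N5-C4 has covered 5% of the way to its product bond order. The two forming bonds have made 11% of their change in bond order on average. The blind forecast that the transition state would be early holds: this is an early transition state. The path runs in two stages through a single transition state, with no minimum between them, and along the path N5-C4 lags behind C6-C9.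

Charge and orbitals come next, and they are reported here as they stand. Partner A has taken up 0.09 e of charge at the transition state, and partner B has given up 0.09 e of charge at the transition state. For the separate partners, the gap from the HOMO of partner A to the LUMO of partner B at B3LYP-D3(BJ)/def2-SVP, 7.8 eV, is larger than the gap from the HOMO of partner B to the LUMO of partner A at B3LYP-D3(BJ)/def2-SVP, 5.7 eV.

The remaining questions concern energy. The setting, unless another is named: electronic energy, ωB97M-V/def2-TZVP//B3LYP-D3(BJ)/def2-SVP, the gas phase, with a barrier measured from the complex of the two partners. Bending the dipole into place takes 11.8 kcal/mol of electronic energy to distort partner A into its transition-state shape at B3LYP-D3(BJ)/def2-SVP in the gas phase. The alkyne partner needs 2.1 kcal/mol of electronic energy to distort partner B into its transition-state shape at B3LYP-D3(BJ)/def2-SVP in the gas phase. Opposite these costs stands an electronic interaction energy of -15.3 kcal/mol between the two distorted partners at the transition state at B3LYP-D3(BJ)/def2-SVP in the gas phase. The step as a whole has a reaction energy of -109.0 kcal/mol at ωB97M-V/def2-TZVP//B3LYP-D3(BJ)/def2-SVP in the gas phase, in electronic energy, between the minima at the two ends of the path. The climb to the saddle point comes out as a barrier of 10.2 kcal/mol at ωB97M-V/def2-TZVP//B3LYP-D3(BJ)/def2-SVP in the gas phase, in electronic energy, above the complex of the two partners. The blind forecast of 15.5 kcal/mol for the barrier in electronic energy above the complex of the two partners at ωB97M-V/def2-TZVP//B3LYP-D3(BJ)/def2-SVP in the gas phase was 5.3 kcal/mol too high.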